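`[CH:4]#[N+:7][S-:9].[CH:3]#[CH:5]>>[cH:4]1[n:7][s:9][cH:5][cH:3]1`

`COc1ccc([C:4]#[N+:7][S-:9])cc1.[CH:3]#[CH:5]>>COc1ccc(-[c:4]2[n:7][s:9][cH:5][cH:3]2)cc1`

The two reactions shown share their class: either one, taken from left to right as drawn, is a 1,3-dipolar cycloaddition of a nitrile sulfide to an alkyne.

The hydrogen member and the 4-methoxyphenyl member have the same alkyne and the same reacting atoms. Each left-hand side holds two molecules: a nitrile sulfide with the chain C4, N7, S9, which has a formal positive charge on N7 and a formal negative charge on S9, and the alkyne, in which C3 and C5 each carry a hydrogen atom. Each right-hand side is one molecule with a five-membered ring that holds one nitrogen and one sulfur atom, and it has no formal charges. Around this ring the atoms stand in the order C4, N7, S9, C5, C3. Two bonds form in both reactions: C4-C3 joins the carbon end of the chain to one alkyne carbon, and S9-C5 joins the sulfur end to the other. The triple bonds C4-N7 and C3-C5 of the left-hand side are gone, and each of these atom pairs is bonded within the ring on the right-hand side. The one group that is changed stands on C4, an atom whose bonds change: a hydrogen atom in the hydrogen member, a 4-methoxyphenyl group in the 4-methoxyphenyl member. On the left-hand side C4 bears it at the end of the chain, and on the right-hand side C4 bears it as the ring atom between N7 and C3. Within the 4-methoxyphenyl group, the methoxy group stands para to the carbon bonded to C4.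

A difference of 1.0 kcal/mol or less is too close to call; above that, the lower reaction energy is the more negative or less positive one; the four numbers rest on the structures optimised at B3LYP-D3(BJ)/def2-SVP, on which the harmonic frequencies are computed at the same level; either member's reaction energy is a difference between the separate, relaxed molecules of the two sides: right-hand side less left-hand side; the level B3LYP-D3(BJ)/def2-SVP and the gas phase are common to the four reaction energies; the conditions behind a free energy are an ideal gas at 1 atm for each molecule, and 298.15 K; two molecules end as one in both reactions: translation and rotation are given up for vibration, a loss of entropy that the free energy counts and the electronic energy does not.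

In electronic energy, -86.9 kcal/mol is computed as the reaction energy of the hydrogen member, -81.6 kcal/mol as that of the 4-methoxyphenyl member: the hydrogen member is lower in reaction energy by 5.3 kcal/mol.

The hydrogen member has a reaction energy of -71.5 kcal/mol in free energy, the 4-methoxyphenyl member one of -65.7 kcal/mol; the difference comes to 5.8 kcal/mol, and the lower value belongs to the hydrogen member.

The difference, the 4-methoxyphenyl member's reaction energy less the hydrogen member's, is what a formal exchange would cost or give: the 4-methoxyphenyl member's reaction forwards together with the hydrogen member's backwards.

From electronic energy to free energy, +15.4 kcal/mol is the shift of the hydrogen member's reaction energy and +15.9 kcal/mol that of the 4-methoxyphenyl member's; with its sign, the difference is +5.3 kcal/mol before and +5.8 kcal/mol after the change, 0.5 kcal/mol apart.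

From 325 reactions of this class 434 pairs were formed and counted: 0.4 kcal/mol is the median size of a difference's change, 17.2 kcal/mol that of a reaction energy's shift; in eight pairs out of ten the change is 0.9 kcal/mol or less; ranking is possible in electronic energy for 229 pairs: in free energy the ranking comes out the same in 205, opposite in none, too close to call in 24; the pairs counted for the class include this pair.

For a pair of the class that was not counted, take the difference in free energy to be its value in electronic energy: within 0.9 kcal/mol of that value eight times out of ten; of the 229 ranked pairs the ranking survives in 205; single reaction energies are shifted at least twice as much, 17.2 kcal/mol against 0.4 kcal/mol in the median; whether the harmonic treatment is right in itself, these counts do not say.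

Carried over unchanged, this pair's difference would be off by 0.5 kcal/mol, within the 0.9 kcal/mol allowed; and the hydrogen member keeps the lower reaction energy from electronic energy to free energy.

How often such an estimate holds was counted on some computed cases of the class; for further cases it may hold less often.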